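I start from what the forecaster could see: the two drawn structures, the list of bonds that change, and the question. It could see no energy, no length, no bond order. I put myself in the same seat.

The reactant is `c1coc([C@H:9]([C:1]#[CH:8])[O:3][CH:6]=[CH2:2])n1`. C9 carries three things: the oxazole ring, the alkyne carbon C1, and the ether oxygen O3. O3 goes on to C6, and C6 is double-bonded to C2. The alkyne ends at C8. I count the chain: C2, C6, O3, C9, C1, C8. Six atoms. The product is `c1coc([CH:9]=[C:1]=[CH:8][CH2:2][CH:6]=[O:3])n1`. Reading across, C2-C8 forms. O3-C9 breaks. C6-O3 rises to a double bond, and that end is now an aldehyde. C9-C1 rises to a double bond. C2-C6 drops to a single bond. The alkyne has turned into an allene next to the oxazole ring. I commit to that map and move on.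

Now the forecast. The forecaster reasoned that this is a rearrangement through a closed array of the six atoms. It thought that the alkyne would have to bend toward that array, which should make the climb somewhat more demanding than for the parent family. The forecaster argued that the oxazole ring on C9 should help, since any positive or radical character growing at C9 could spread into the ring. It reasoned that the emerging allene would also be conjugated with that ring, so the barrier should come out below the parent's. For the geometry, the forecaster expected the breaking of the carbon-oxygen bond to run somewhat ahead of the making of the carbon-carbon bond. It thought that the ring on C9 would push the structure further in the dissociative direction. The forecaster pictured both distances roughly midway between their reactant and product values, and with a moderately exothermic reaction it concluded that the transition state would be central.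

I go to the geometry next, bond by bond. The breaking bond sets out with O3-C9 measuring 1.43 Å at the reactant end of the path. The optimised saddle point, a ring of six reacting atoms, has O3-C9 measuring 1.88 Å at the transition state. For this distance, the forecast of 1.98 Å for O3-C9 came out 0.10 Å too long, which counts as a hit. Then the new bond. The same structure shows C2-C8 measuring 2.44 Å, and the path closes with C2-C8 measuring 1.51 Å at the product end of the path. The blind forecast of 2.30 Å for C2-C8 at the transition state came out 0.14 Å too short, which counts as a hit.

How high is the climb? I need a convention for energies: the level is ωB97M-V/def2-TZVP//B3LYP-D3(BJ)/def2-SVP in the gas phase and the energies are given in enthalpy, unless something else is named; a barrier is counted from the reactant at its lowest located minimum. The calculation gives a 28.8 kcal/mol barrier in enthalpy above the reactant at its lowest located minimum at ωB97M-V/def2-TZVP//B3LYP-D3(BJ)/def2-SVP in the gas phase. On the height: the blind forecast of 27.0 kcal/mol for the barrier in enthalpy above the reactant at its lowest located minimum at ωB97M-V/def2-TZVP//B3LYP-D3(BJ)/def2-SVP in the gas phase came out 1.8 kcal/mol too low, which counts as a hit. The other side of the hill comes out as a -27.5 kcal/mol reaction energy in enthalpy between the separate, relaxed molecules of the two sides at ωB97M-V/def2-TZVP//B3LYP-D3(BJ)/def2-SVP in the gas phase.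

What remains is where on the path the saddle point stands. Lengths alone do not tell me that, so I turn to bond orders. A word on definitions: the bond orders are of Wiberg's kind, in the IAO basis and the charges are IAO charges, at B3LYP-D3(BJ)/def2-SVP. In these terms, O3-C9 has covered 52% of the way to its product bond order at the transition state. For the other bond, C2-C8 has covered 22% of the way to its product bond order. On average the two forming and breaking bonds stand at 37% of their change in bond order. As to the position, the blind forecast that the transition state would be central does not hold: this is an early transition state.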